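The forecaster's first thought went to the ring and the triple bond. The step as drawn is `O=c1o[cH:4][cH:2][cH:6][cH:1]1.CN(C)C(=O)[C:3]#[CH:9]>>CN(C)C(=O)[C:3]1=[CH:9][C@H:4]2OC(=O)[C@@H:1]1[CH:6]=[CH:2]2`. As drawn, from left to right, this step is a Diels-Alder reaction of a 2-pyrone with an alkyne. Partner A is `O=c1[cH:1][cH:6][cH:2][cH:4]o1`, which bears C1, C2, C4 and C6, and partner B is `[CH:9]#[C:3]C(=O)N(C)C`, which bears C3 and C9. In partner A, C4 is bonded to the ring oxygen, and C1 is bonded to the carbon of the ring carbonyl group. The four ring carbons C4, C2, C6 and C1 form an unbroken chain. In partner B, C3 carries the dimethylamide group, while C9 is the terminal carbon with its hydrogen. Two bonds form, C1-C3 and C4-C9. The ring oxygen and the carbonyl carbon end up as a bridge between C4 and C1. C6-C2 rises to a double bond, C1-C6 and C2-C4 drop to single bonds, and the triple bond C3-C9 becomes a double bond.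

The forecaster reasoned, probably wrongly, that the lone pair of the ring oxygen would push electron density onto C4; resonance places that density on C2 and C1. It mistakenly inferred that C4 would be the nucleophilic end of the diene, which in this pyrone is C1. C1 was wrongly thought to be comparatively electron-poor beside the carbonyl group; the electron-poor end is C4. The forecaster argued that the amide group would withdraw electron density from the alkyne and leave C9 as the electrophilic end. From this pairing the forecaster inferred that C4-C9 would be the shorter of the two forming bonds at the transition state. On that view, C1-C3 should stay noticeably longer because it would join the two less well matched carbons. For the barrier, the forecaster judged that the partial delocalization through the lactone would have to be given up. An alkyne with one amide group should count as only partly activated, because the nitrogen lone pair would temper the pull of the carbonyl group. The forecaster reasoned that the gas phase would offer no stabilization of a polarized transition state. From these costs the forecaster inferred a figure for the barrier above the complex of the partners. The forecaster pictured both forming bonds as still stretched and the diene as partly pyramidalized at the saddle point. It concluded that the transition state would be central on the path.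

What does the calculation make of the step? The path runs in one stage, and the saddle point has a single imaginary frequency of 503i cm-1. How far apart are the two pairs of carbons there? The optimised structure has a C1-C3 distance of 2.36 Å at the transition state. The forecast of 2.45 Å for C1-C3 is 0.09 Å longer than the calculated value and counts as a hit. The other forming bond comes out with a C4-C9 distance of 2.09 Å. The forecast of 2.15 Å for C4-C9 is 0.06 Å longer than the calculated value and counts as a hit. The finished bonds stand at a C1-C3 distance of 1.54 Å at the product end of the path and a C4-C9 distance of 1.52 Å. The motion across the saddle point divides between the two: C1-C3 makes up 35% of the stretching of the two forming bonds in the imaginary mode, and C4-C9 makes up 65% of the stretching of the two forming bonds in the imaginary mode.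

Which orbitals face each other across the forming bonds? Partner A has the HOMO of partner A at -6.7 eV at B3LYP-D3(BJ)/def2-SVP and the LUMO of partner A at -1.9 eV at B3LYP-D3(BJ)/def2-SVP. Partner B has the HOMO of partner B at -6.8 eV at B3LYP-D3(BJ)/def2-SVP and the LUMO of partner B at -0.9 eV at B3LYP-D3(BJ)/def2-SVP. The gap from the HOMO of partner B to the LUMO of partner A at B3LYP-D3(BJ)/def2-SVP, 4.9 eV, is smaller than the gap from the HOMO of partner A to the LUMO of partner B at B3LYP-D3(BJ)/def2-SVP, 5.8 eV.

By bond order is meant the Wiberg bond order in the IAO basis, by charge the IAO charge, at B3LYP-D3(BJ)/def2-SVP. How much charge crosses between the partners? In the calculation, partner A has given up 0.04 e of charge at the transition state, and partner B has taken up 0.04 e of charge at the transition state.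

How far have the bonds come at the saddle point? The two new bonds appear as C1-C3 with a bond order of 0.27 at the transition state and C4-C9 with a bond order of 0.41. Inside the old ring the computed values are C6-C2 with a bond order of 1.45, C1-C6 with a bond order of 1.42 and C2-C4 with a bond order of 1.34. The bond of the alkyne appears as C3-C9 with a bond order of 2.41. C1-C3 has made 28% of its change in bond order, and C4-C9 has made 41% of its change in bond order. The two forming bonds have made 34% of their change in bond order on average, and the structure has a synchronicity of 0.80 at the transition state. The blind forecast that the transition state would be central does not hold: the saddle point is early.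

What remains is the energy of the step. The level is ωB97M-V/def2-TZVP//B3LYP-D3(BJ)/def2-SVP in the gas phase and the energies are given in electronic energy, unless something else is named; a barrier is counted from the complex of the two partners. From one end of the path to the other the calculation gives a reaction energy in electronic energy between the minima at the two ends of the path at ωB97M-V/def2-TZVP//B3LYP-D3(BJ)/def2-SVP in the gas phase that comes to -31.5 kcal/mol. How high is the climb to the saddle point? With the saddle point and the minima on both sides kept as optimised at B3LYP-D3(BJ)/def2-SVP, the barrier in electronic energy above the complex of the two partners in the gas phase comes to 25.9 kcal/mol at B3LYP-D3(BJ)/def2-SVP, 27.7 kcal/mol at M06-2X/6-311+G(d,p), 28.2 kcal/mol at M06-2X/def2-TZVP, 22.1 kcal/mol at PBE0-D3(BJ)/def2-SVP and 27.7 kcal/mol at ωB97M-V/def2-TZVP. The blind forecast of 25.0 kcal/mol for the barrier in electronic energy above the complex of the two partners at ωB97M-V/def2-TZVP//B3LYP-D3(BJ)/def2-SVP in the gas phase lies 2.7 kcal/mol under the calculated value.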